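Look at the two structures before anything else. The diene `[CH2:4]=[CH:6]/[CH:8]=[CH:1]/F` carries a fluorine on its terminal carbon C1, and its other end, C4, is a plain methylene end. The ring partner `O=C1C=CC(=O)[C:5](F)=[CH:2]1` is a six-membered ring with two carbonyl groups. Its reacting double bond C2-C5 has a hydrogen on C2 and a fluorine on C5, and each of these two carbons stands next to a carbonyl carbon. Which bonds must change? C4-C2 forms and C1-C5 forms, so a new six-membered ring closes. C6-C8 rises to a double bond, while C4-C6, C8-C1 and C2-C5 drop to single bonds. In the product `O=C1C=CC(=O)[C@@:5]2(F)[C@@H:1](F)[CH:8]=[CH:6][CH2:4][C@@H:2]12` the two fluorine-bearing carbons are neighbours, and C5 bears no hydrogen.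

How high would you put the climb with no computer at hand? The forecaster reasoned that two conjugated carbonyl groups make the ring partner a strong electron acceptor, and it reasoned that the fluorine on C5 should ease the addition further. The forecaster judged that the fluorine on the diene would change things only slightly. It expected some cost from joining the two fluorine-bearing carbons. For the reaction energy, the forecaster reasoned that trading two pi bonds for two sigma bonds should release the usual amount, and it thought that lost conjugation in the ring partner and the adjacent fluorines would trim that release.

Now you need a convention: unless something else is named, an energy here is an electronic energy at ωB97M-V/def2-TZVP on geometries from B3LYP-D3(BJ)/def2-SVP in the gas phase, and a barrier is counted from the separated molecules. For this saddle point, whose reacting atoms form a ring of six atoms in the endo shape, the calculation finds a barrier in electronic energy above the separated molecules at ωB97M-V/def2-TZVP//B3LYP-D3(BJ)/def2-SVP in the gas phase that comes to 16.0 kcal/mol. On the height of the climb, the blind forecast of 13.0 kcal/mol for the barrier in electronic energy above the separated molecules at ωB97M-V/def2-TZVP//B3LYP-D3(BJ)/def2-SVP in the gas phase came out 3.0 kcal/mol too low. The energy change across the whole step appears as a -44.9 kcal/mol reaction energy in electronic energy between the separate, relaxed molecules of the two sides at ωB97M-V/def2-TZVP//B3LYP-D3(BJ)/def2-SVP in the gas phase. The blind forecast of -30.0 kcal/mol for the reaction energy in electronic energy between the separate, relaxed molecules of the two sides at ωB97M-V/def2-TZVP//B3LYP-D3(BJ)/def2-SVP in the gas phase came out 14.9 kcal/mol too high.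

From where else can you count? The two partners form a complex, and from that zero the same saddle point has a barrier in electronic energy above the complex of the two partners at ωB97M-V/def2-TZVP//B3LYP-D3(BJ)/def2-SVP in the gas phase that comes to 18.1 kcal/mol. At the level of the geometries, counted from the complex of the two partners the barrier in electronic energy at B3LYP-D3(BJ)/def2-SVP in the gas phase is 5.0 kcal/mol higher than counted from the separated molecules. The depth of the complex is no sharp number here: in a double-zeta basis close partners borrow each other's basis functions, and that lowers both the complex and the transition state by a few kcal/mol against the separated molecules.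

What do other levels make of the same geometries? You can set them side by side: on the geometries optimised at B3LYP-D3(BJ)/def2-SVP, the saddle point's and those of the minima on both sides, the barrier in electronic energy above the separated molecules in the gas phase comes to 9.0 kcal/mol at B3LYP-D3(BJ)/def2-SVP, 12.5 kcal/mol at M06-2X/6-311+G(d,p), 6.7 kcal/mol at PBE0-D3(BJ)/def2-SVP, 17.6 kcal/mol at ωB97X-D/def2-TZVP and 16.0 kcal/mol at ωB97M-V/def2-TZVP. As shifts, set against B3LYP-D3(BJ)/def2-SVP, PBE0-D3(BJ)/def2-SVP//B3LYP-D3(BJ)/def2-SVP lowers the barrier, counted from the separated molecules, by 2.3 kcal/mol, both in electronic energy in the gas phase. Next, set against B3LYP-D3(BJ)/def2-SVP, ωB97X-D/def2-TZVP//B3LYP-D3(BJ)/def2-SVP raises the barrier, counted from the separated molecules, by 8.7 kcal/mol, both in electronic energy in the gas phase. What about a surrounding medium? For acetonitrile, going from the gas phase to the SMD (solvation model based on density) continuum model of acetonitrile at B3LYP-D3(BJ)/def2-SVP, in electronic energy, lowers the barrier, counted from the separated molecules, by 1.9 kcal/mol. For toluene, going from the gas phase to the SMD (solvation model based on density) continuum model of toluene at B3LYP-D3(BJ)/def2-SVP, in electronic energy, moves the barrier, counted from the separated molecules, by 0.3 kcal/mol, which counts as about the same.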